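Question: when this acetyl-bearing ring meets this alkyne, which bonds change, where does the transition state lie, and in what order do the bonds go?

Answer: in `CC(=O)[c:1]1nc[cH:2][n:6][n:7]1`, a six-membered ring with three nitrogen atoms, C1 carries the acetyl group and is bonded to N7 and to the unlabelled ring nitrogen. C2 carries a hydrogen and is bonded to N6 and to the unlabelled ring carbon. N6 and N7 are bonded to each other, and they are the two ring atoms that carry no substituent and stand side by side. In `COC(=O)CC[C:5]#[CH:4]`, C5 carries a chain of two methylene groups that ends in the methyl ester, and C4 carries a hydrogen.

The step as drawn is `CC(=O)[c:1]1nc[cH:2][n:6][n:7]1.COC(=O)CC[C:5]#[CH:4]>>COC(=O)CC[c:5]1[c:1](C(C)=O)nc[cH:2][cH:4]1.[N:6]#[N:7]`. Two bonds form: C1-C5 joins the acetyl-bearing carbon to the chain-bearing carbon, and C2-C4 joins the two carbons that carry hydrogen. Two bonds break, C1-N7 and N6-C2, and N6 and N7 leave the ring as `N#N`. The new ring in `COC(=O)CCc1cccnc1C(C)=O` is six-membered and holds one nitrogen atom, with the acetyl group and the ester chain on neighbouring ring atoms.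

As drawn, from left to right, this step is a Diels-Alder reaction of a triazine or pyridazine with an alkyne in which dinitrogen leaves in the same kinetic step. From the saddle point the path followed at this level leads down to the aromatic ring and dinitrogen and passes the bicyclic adduct's geometry without stopping at a minimum.

The path can now be followed from the reactant end. For all that comes next, unless the sentence names something else, read every energy as electronic energy at B3LYP-D3(BJ)/def2-SVP in the gas phase and every barrier as measured from the complex of the two partners. Bond orders are Wiberg bond orders in the IAO basis.

Look at C1, C5, C2 and C4, the carbons that the new bonds join, and at the two ring bonds that must go. 1% of the way along the stretch of the path in which the bonds change, the electronic energy at B3LYP-D3(BJ)/def2-SVP in the gas phase lies 18.6 kcal/mol above the complex of the two partners; C1-C5 measures 2.63 Å (bond order 0.07), C2-C4 measures 2.44 Å (0.10), C1-N7 measures 1.35 Å (1.36), N6-C2 measures 1.34 Å (1.41).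

Where does the transition state lie? The transition state comes at 18% of the stretch of the path in which the bonds change. In the calculation, the climb comes out as a barrier of 25.8 kcal/mol in electronic energy above the complex of the two partners at B3LYP-D3(BJ)/def2-SVP in the gas phase. Beside it stands a barrier of 27.8 kcal/mol in electronic energy above the complex of the two partners at ωB97M-V/def2-TZVP//B3LYP-D3(BJ)/def2-SVP in the gas phase.

How far have the four bonds come at this saddle point? The four forming and breaking bonds have made 20% of their change in bond order at the transition state, on average: by that measure (under 40% early, over 60% late) it is early; where it lies on the way, in per cent of the stretch, is another measure.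

Do the bonds change together or one after the other? Along the path C1-C5 changes before C1-N7. Along the path N6-C2 lags behind C2-C4. Along the path N6-C2 and C1-N7 change together. The path runs in two stages through a single transition state, with no minimum between them.

The atoms to look at next are N6 and N7 with their ring neighbours C2 and C1, alongside the new links to C4 and C5. 49% of the way along the stretch of the path in which the bonds change, the electronic energy at B3LYP-D3(BJ)/def2-SVP in the gas phase lies 12.3 kcal/mol below the complex of the two partners; C1-C5 measures 1.69 Å (bond order 0.88), C2-C4 measures 1.54 Å (0.98), C1-N7 measures 1.52 Å (0.90), N6-C2 measures 1.54 Å (0.90).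

At 49% of that stretch the path is not yet at its end: the energy there lies 85.8 kcal/mol above the minimum at the product end of the path. The calculation gives a reaction energy that comes to -98.1 kcal/mol in electronic energy between the minima at the two ends of the path at B3LYP-D3(BJ)/def2-SVP in the gas phase.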